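`CC[N:5]=[N+:6]=[N-:7].COB(OC)/[CH:3]=[CH:9]/C`

Two bonds have to be made, N5-C9 and N7-C3: `CC[N:5]=[N+:6]=[N-:7].COB(OC)/[CH:3]=[CH:9]/C>>CC[N:5]1[N:6]=[N:7][C@@H:3](B(OC)OC)[C@@H:9]1C`. A careful reader checks the labels before trusting any claim about them, so take the drawing at its word and read it atom by atom. N5 carries the ethyl group of the azide, N7 is its terminal nitrogen, and N6 stands between the two. N6 bears the formal positive charge and N7 the formal negative one. C3 carries the boron with its two methoxy groups, C9 carries the methyl group, and the double bond joins C3 to C9. C3 and C9 each carry one hydrogen in the reactant and in the product. So N5 has to reach C9, and N7 has to reach C3.

The drawn product has a ring of five atoms: N5, N6, N7, C3 and C9. In that ring C9-C3 drops to a single bond, and N5-N6 drops to a single bond. The boron group stays on C3 and the methyl group on C9. The ethyl group stays on N5, where the drawing puts it, and it stands outside the ring.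

As drawn, from left to right, this step is a 1,3-dipolar cycloaddition of an azide to an alkene.

The drawing gives connections and formal charges; distances and energies have to come from the calculation. Two conventions apply from here on. Unless something else is named, barriers are counted from the complex of the two partners and given in electronic energy, in the gas phase, at B3LYP-D3(BJ)/def2-SVP. Bond orders are Wiberg bond orders in the IAO basis and charges are IAO charges.

What do N5-C9 and N7-C3 measure near the start of the stretch in which they change? Once 1% of the stretch of the path in which the bonds change lies behind, the electronic energy at B3LYP-D3(BJ)/def2-SVP in the gas phase has come to 7.5 kcal/mol above the complex of the two partners; N5-C9 measures 2.50 Å (bond order 0.07), N7-C3 measures 2.68 Å (0.04).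

Where does the transition state lie? 42% of the stretch of the path in which the bonds change lies before the transition state.

What do N5-C9 and N7-C3 measure there? Once 42% of the stretch of the path in which the bonds change lies behind, the electronic energy at B3LYP-D3(BJ)/def2-SVP in the gas phase has come to 16.5 kcal/mol above the complex of the two partners; N5-C9 measures 2.06 Å (bond order 0.37), N7-C3 measures 2.26 Å (0.32).

How high is that saddle point, counted from the complex? The calculation gives a 16.5 kcal/mol barrier above the complex of the two partners, in electronic energy at B3LYP-D3(BJ)/def2-SVP in the gas phase. Beside it stands a 20.2 kcal/mol barrier above the complex of the two partners, in electronic energy at ωB97M-V/def2-TZVP//B3LYP-D3(BJ)/def2-SVP in the gas phase.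

How far have the bond changes come at that point? Judged by how far the bond changes have come at the transition state, 35% on average (under 40% early, over 60% late), the transition state is early; the per cent of the stretch says where it lies on the way, which is another measure. Along the path the bonds change in one stage.

And near the close of the stretch, how far do N5 and N7 stand from C9 and C3? Once 97% of the stretch of the path in which the bonds change lies behind, the electronic energy at B3LYP-D3(BJ)/def2-SVP in the gas phase has come to 13.2 kcal/mol below the complex of the two partners; N5-C9 measures 1.52 Å (bond order 0.92), N7-C3 measures 1.64 Å (0.88). From the point at 97% of that stretch the energy has 6.6 kcal/mol yet to fall to the minimum at the product end of the path. The calculation puts the step at a -19.8 kcal/mol reaction energy between the minima at the two ends of the path, in electronic energy at B3LYP-D3(BJ)/def2-SVP in the gas phase.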